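On the left of `N#CC[N:6]=[N+:3]=[N-:4].C[C:9]#[C:8]c1ccc(Cl)cc1>>C[c:9]1[n:4][n:3][n:6](CC#N)[c:8]1-c1ccc(Cl)cc1`, N6 of the azide carries a methylene group, and that methylene group bears the cyano group. N3 stands in the middle of the nitrogen chain with the formal positive charge, and N4 at the outer end of the chain has the formal negative charge. In the alkyne, C9 carries a methyl group and C8 a para-chlorophenyl group, with the triple bond C8-C9 between them. Neither C8 nor C9 carries a hydrogen atom, so each of the two alkyne carbons has one substituent to bring along.

As drawn, from left to right, this step is a 1,3-dipolar cycloaddition of an azide to an alkyne.

Read from the drawing, N6-C8 forms and N4-C9 forms. N6 thus ends up bonded to the carbon with the aryl group, and N4 to the carbon with the methyl group. Every atom of the two partners stands in the drawn product, and the cyano group and the chlorine are unchanged on both sides. The product `C[c:9]1[n:4][n:3][n:6](CC#N)[c:8]1-c1ccc(Cl)cc1` holds a five-membered ring of three nitrogen atoms and two carbon atoms. This ring carries the methylene group on N6, the aryl group on C8 and the methyl group on C9. Inside it, N3 lies between N4 and N6, and the connections N6-N3, N3-N4 and C8-C9 all remain.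

Two conventions apply to what comes next. Unless something else is named, barriers are counted from the complex of the two partners and given in electronic energy, in the gas phase, at B3LYP-D3(BJ)/def2-SVP. By bond order is meant the Wiberg bond order in the IAO basis.

The atoms to watch along the path are N6 and C8, and N4 and C9. Where does the transition state lie? The transition state is reached at 27% of the stretch of the path in which the bonds change. For N6-C8 and N4-C9, at 27% of the stretch of the path in which the bonds change, the electronic energy at B3LYP-D3(BJ)/def2-SVP in the gas phase is 21.5 kcal/mol above the complex of the two partners, with N6-C8 at 2.25 Å (bond order 0.23), N4-C9 at 2.14 Å (0.32).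

How high is the climb to that saddle point? The calculation gives a 21.5 kcal/mol barrier in electronic energy above the complex of the two partners at B3LYP-D3(BJ)/def2-SVP in the gas phase. Beside it stands a 25.2 kcal/mol barrier in electronic energy above the complex of the two partners at ωB97M-V/def2-TZVP//B3LYP-D3(BJ)/def2-SVP in the gas phase.

How far have the two forming bonds come in bond order at the transition state? At the transition state the two forming bonds stand, on average, at 22% of their change in bond order; under 40% counts as early and over 60% as late, so it is early; the per cent of the stretch measures something else, the place on the way. Along the path the bonds change in one stage.

What separates N6 from C8, and N4 from C9, further along the path? At 75% of the stretch of the path in which the bonds change, the electronic energy at B3LYP-D3(BJ)/def2-SVP in the gas phase is 17.4 kcal/mol below the complex of the two partners, with N6-C8 at 1.75 Å (bond order 0.83), N4-C9 at 1.56 Å (1.02).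

The path goes on beyond the point at 75% of that stretch: the energy there is still 45.8 kcal/mol above the minimum at the product end of the path. In the calculation, the step has a -63.2 kcal/mol reaction energy in electronic energy between the minima at the two ends of the path at B3LYP-D3(BJ)/def2-SVP in the gas phase.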